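Read off `C[N+:3]([C-:7](c1ccccc1F)[CH:5]=[CH2:4])=[CH2:1]>>C[N:3]1[C:7](c2ccccc2F)=[CH:5][CH2:4][CH2:1]1`, the groups at the reacting atoms are these: N3 carries a methyl group, is joined by a double bond to the methylene end C1 and by a single bond to C7; C7 carries a phenyl ring with a fluorine on the carbon next to the point of attachment, and also a vinyl group made of C5 and C4, whose terminal carbon C4 is a second methylene end. The step drawn here, read from left to right, is a 1,5-electrocyclisation of a C-vinyl azomethine ylide. The formal charges of the reactant stand on N3, plus, and on C7, minus. The five atoms C1, N3, C7, C5 and C4 make up an open chain with a methylene end at each terminus; C1 and C4 each bear two hydrogens, C5 bears one, and C7 bears none. C1-C4 forms as the one new bond, and it links the two termini of that chain. C7-C5, drawn single in the reactant, rises to a double bond. N3-C1 drops to a single bond, and C5-C4 drops to a single bond. No bond breaks as drawn: every pair of atoms joined in the reactant stays joined, and no hydrogen changes its place. The bonds of the phenyl ring, the bond to fluorine and the bond to the methyl group stay as drawn. The product is neutral as drawn and holds a new five-membered ring of N3, C7, C5, C4 and C1, in which C7 bears the fluorinated phenyl ring and a double bond to C5, N3 bears the methyl group, and C1 and C4 are ring methylene groups. Counted from the reactant at its lowest located minimum: electronic energies, gas phase, geometries from B3LYP-D3(BJ)/def2-SVP throughout. The barrier of this step: 12.0 kcal/mol at B3LYP-D3(BJ)/def2-SVP; 12.2 kcal/mol at B3LYP-D3(BJ)/def2-TZVP; the move, +0.2 kcal/mol. That move has a median of +0.5 kcal/mol in its class (93 steps computed alike) and runs from +0.3 kcal/mol to +1.0 kcal/mol in eight of ten: this step lies under the lower end of that span. Between B3LYP-D3(BJ)/def2-SVP and B3LYP-D3(BJ)/def2-TZVP the class's median move is small, +0.5 kcal/mol: on a next step of this class computed alike it is the allowance that counts: 0.5 kcal/mol around the barrier at B3LYP-D3(BJ)/def2-SVP with the median added, as in eight of ten or more of these steps. This step's own sum, 12.5 kcal/mol, misses its barrier at B3LYP-D3(BJ)/def2-TZVP by 0.3 kcal/mol: within the allowance; the allowance is the longer of the span's two sides, so a step beyond the span's nearer end can still lie within the allowance; taken as it is, the barrier at B3LYP-D3(BJ)/def2-SVP misses that at B3LYP-D3(BJ)/def2-TZVP by 0.2 kcal/mol; this step is one of the 93 steps counted.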